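The reaction as drawn is `c1nc2n([C@H]3[C@H]([C@H](O)[C@H](O3)CO)N)[cH:7][c:8](c2c(n1)N)C(=O)N.[CH3:2]>>N[C@@H]1[C@H](N2[C@H:7]([CH3:2])[C:8](c3c2ncnc3N)C(=O)N)O[C@@H]([C@H]1O)CO`. In the substrate, C8 carries the carboxamide group and is joined to a carbon of the fused pyrimidine ring, while C7 carries one hydrogen and is joined to the ring nitrogen that bears the sugar. The incoming partner is the methyl radical. What happens here is an attack of a small carbon radical at a carbon of a five-membered aromatic ring. One bond forms, C7-C2, and none breaks as drawn. C8-C7 falls to a single bond, and the product carries its unpaired electron on C8.

From the structures, the forecaster reasoned that the carboxamide group and the attached pyrimidine ring would stabilize the radical at C8. The step should therefore be exothermic, so its transition state should be early, with a long forming bond. The forecaster expected an electronic barrier below that for addition to a simple alkene or benzene. The aromatic stabilization given up by the five-membered ring should keep that barrier from being tiny. Joining two separate species should then cost a further amount of free energy.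

At the saddle point, the computation yields C7-C2 measuring 2.28 Å in the transition structure. The forecast of 2.30 Å for C7-C2 came out 0.02 Å too long. The ring bond beside it shows C8-C7 of length 1.37 Å at the reactant end of the path, a C8-C7 distance of 1.40 Å in the transition structure and a C8-C7 distance of 1.51 Å at the product end of the path. The new bond stands at a C7-C2 distance of 1.53 Å at the product end of the path.

Turning to the energies, gas-phase free energy (Grimme's treatment of low modes, at 298 K and 1 atm) is meant, counted from the separated molecules. The origin of both geometries and energies is OrbMol v2, which is a neural network potential. The addition faces a 14.8 kcal/mol barrier. The blind guess of 14.0 kcal/mol for the barrier came out 0.8 kcal/mol too low. For the step as a whole, the calculation reports a reaction energy of -18.3 kcal/mol between the separated, relaxed molecules of both sides. The path began from one initial conformer. The potential approximates ωB97M-V/def2-TZVPD. The energy of the separated reactants was raised by four tenths of a kcal/mol, to agree with DFT on similar steps.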